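`C[CH:3](C)[NH:7][C:6](=O)[N:4](N)N`

What happens in this step, and how high is its barrier?

Start with C3, N7, C6 and N4, the four atoms that make up the ring of the reacting atoms at the saddle point. The step is drawn as `C[CH:3](C)[NH:7][C:6](=O)[N:4](N)N>>C[CH:3](C)[N:4](N)N.O=[C:6]=[NH:7]`. The steps of one class all share one pattern of changing bonds between the same elements; in this step a carbon-nitrogen bond forms, two carbon-nitrogen bonds break and a carbon-nitrogen single bond becomes a double bond; the members are steps that start from one molecule, taken from a public data set and computed anew. Membership goes by the changing bonds and by which of them share an atom, not by what else the molecule bears; the largest member has 10 non-hydrogen atoms.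

Take the reactant one atom at a time. The carbonyl carbon C6 bears a doubly bonded oxygen and two nitrogens, N7 and N4. N7 bears one hydrogen and an isopropyl group, and the carbon of that group bonded to N7 is C3. Besides N7, C3 bears two methyl groups and one hydrogen. N4 has no hydrogen of its own and bears two amino groups. In the reactant, C3 and N4 are linked only through N7 and C6.

Now the changes, all in the same step. C3-N7 breaks and C3-N4 forms. N4-C6 breaks, and N7-C6 rises to a double bond. One molecule splits into two. In `C[CH:3](C)[N:4](N)N`, the new C3-N4 bond places the isopropyl group on N4, which now bears three nitrogen or carbon neighbours with no carbonyl among them. In `[NH:7]=[C:6]=O`, isocyanic acid, C6 now bears only N7 and the oxygen, each by a double bond.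

One level throughout, B3LYP-D3(BJ)/def2-SVP, geometries and harmonic frequencies included; 298.15 K, an ideal gas at 1 atm; in this class one molecule passes through the saddle point; each barrier is taken from the minimum at the reactant end of the path. A free energy of activation holds more than the electronic barrier: the changes in zero-point energy and thermal enthalpy, and the entropy change times minus the temperature. This step's barrier is 70.6 kcal/mol in electronic energy and 67.8 kcal/mol in free energy: a correction of -2.8 kcal/mol. Among 156 steps of this class the correction runs from -3.6 kcal/mol to -0.6 kcal/mol in four cases of five, with -1.9 kcal/mol as its median; the step told here lies inside that range. A margin of 1.7 kcal/mol around the electronic barrier less 1.9 kcal/mol took in at least four in five of these steps: keep it for a further step. Tried on this step: 70.6 kcal/mol with 1.9 kcal/mol taken off comes to 68.7 kcal/mol; the calculation gives 67.8 kcal/mol: 0.9 kcal/mol off, inside the margin.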